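`CS/[CH:6]=[CH:7]/[CH:2]=[CH2:9].c1cc(C[CH:1]=[O:3])ccn1`

A methylthio group sits on C6, one terminal carbon of the four-carbon chain of C6, C7, C2 and C9, in `CS/[CH:6]=[CH:7]/[CH:2]=[CH2:9].c1cc(C[CH:1]=[O:3])ccn1>>CS[C@@H:6]1[CH:7]=[CH:2][CH2:9][O:3][C@H:1]1Cc1ccncc1`. The other terminal carbon, C9, is a methylene end. The aldehyde carbon C1 carries the oxygen O3, a hydrogen and a methylene group that links it to a pyridine ring. Two new bonds, C6-C1 and C9-O3, close a ring of six atoms. C7-C2 rises to a double bond, while C6-C7, C2-C9 and C1-O3 each drop to a single bond.

The step drawn here, read from left to right, is a hetero-Diels-Alder reaction of a diene with a heterodienophile.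

The forecaster mistakenly reasoned that the methylthio group would lend C6 nucleophilic character toward the electrophilic carbon C1, whereas such a donor makes the far carbon, C9, the nucleophilic end of the diene. The forecaster expected the supposed polarization toward C6 to ease the addition. An uncatalysed aldehyde should still react sluggishly. For the energy of the whole step, the forecaster expected two pi bonds to give way to two single bonds, one of them a strong carbon-oxygen bond. Lost conjugation should offset part of that gain. The forecaster concluded that the step would be clearly exothermic, though less so than an all-carbon counterpart.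

Unless something else is named, an energy here is an electronic energy at ωB97M-V/def2-TZVP on geometries from B3LYP-D3(BJ)/def2-SVP in the gas phase and a barrier is counted from the separated molecules. The calculation finds a barrier of 24.5 kcal/mol above the separated molecules, in electronic energy at ωB97M-V/def2-TZVP//B3LYP-D3(BJ)/def2-SVP in the gas phase. The blind forecast of 24.0 kcal/mol for the barrier in electronic energy above the separated molecules at ωB97M-V/def2-TZVP//B3LYP-D3(BJ)/def2-SVP in the gas phase proved 0.5 kcal/mol too low, which counts as a hit.

The first correction yields a barrier of 27.2 kcal/mol above the separated molecules, in electronic energy with zero-point energy at ωB97M-V/def2-TZVP//B3LYP-D3(BJ)/def2-SVP in the gas phase. The enthalpy of activation is the enthalpy difference between the saddle point and the separated molecules, which brings in zero-point energy, thermal energy and the pressure-volume term. For this quantity the saddle point stands at a barrier of 25.9 kcal/mol above the separated molecules, in enthalpy at ωB97M-V/def2-TZVP//B3LYP-D3(BJ)/def2-SVP in the gas phase. The move to free energy brings a barrier of 42.1 kcal/mol above the separated molecules, in free energy (harmonic, 1 atm) at ωB97M-V/def2-TZVP//B3LYP-D3(BJ)/def2-SVP in the gas phase. A separate treatment of the low modes gives a barrier of 42.5 kcal/mol above the separated molecules, in free energy (low modes after Grimme, 1 atm) at ωB97M-V/def2-TZVP//B3LYP-D3(BJ)/def2-SVP in the gas phase. A change of standard state gives a barrier of 40.2 kcal/mol above the separated molecules, in free energy (harmonic, 1 M) at ωB97M-V/def2-TZVP//B3LYP-D3(BJ)/def2-SVP in the gas phase. Both changes at once give a barrier of 40.6 kcal/mol above the separated molecules, in free energy (low modes after Grimme, 1 M) at ωB97M-V/def2-TZVP//B3LYP-D3(BJ)/def2-SVP in the gas phase.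

The path closes with a -23.8 kcal/mol reaction energy between the minima at the two ends of the path, in electronic energy at ωB97M-V/def2-TZVP//B3LYP-D3(BJ)/def2-SVP in the gas phase. The same two minima also show a -20.6 kcal/mol reaction energy between the minima at the two ends of the path, in electronic energy at B3LYP-D3(BJ)/def2-SVP in the gas phase. The whole step carries a -28.8 kcal/mol reaction energy between the separate, relaxed molecules of the two sides, in electronic energy at ωB97M-V/def2-TZVP//B3LYP-D3(BJ)/def2-SVP in the gas phase. The blind forecast of -17.0 kcal/mol for the reaction energy in electronic energy between the separate, relaxed molecules of the two sides at ωB97M-V/def2-TZVP//B3LYP-D3(BJ)/def2-SVP in the gas phase proved 11.8 kcal/mol too high.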